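`COC(=O)[N-:2][N+:7](C)=[CH2:6].c1coc(C[C:1]#[CH:3])n1>>COC(=O)[N:2]1[N:7](C)[CH2:6][CH:3]=[C:1]1Cc1ncco1`

`C[N+:7](=[CH2:6])[N-:2]C(=O)C(F)(F)F.c1coc(C[C:1]#[CH:3])n1>>C[N:7]1[CH2:6][CH:3]=[C:1](Cc2ncco2)[N:2]1C(=O)C(F)(F)F`

The two reactions shown share their class: either one, taken from left to right as drawn, is a 1,3-dipolar cycloaddition of an azomethine imine to an alkyne.

The single change between the two structures is the group on the carbonyl carbon: a methoxy group in the methoxy member, a trifluoromethyl group in the trifluoromethyl member. Each left-hand side holds two molecules. One is the azomethine imine: a methylene carbon, C6, is doubly bonded to N7, which carries a methyl group and a positive charge; N7 is bonded to N2, which carries a negative charge and the carbonyl carbon. The other is the alkyne, the same in both members: C3 is its terminal carbon with one hydrogen, and C1 carries a methylene link to an oxazole ring. Each right-hand side is one molecule with a five-membered ring. Its ring atoms run N2, N7, C6, C3, C1. The right-hand side has two bonds that the left-hand side lacks: C6-C3 forms and N2-C1 forms. No bond breaks outright. C6-N7 drops to a single bond, C3-C1 is a double bond on the right-hand side, and the two formal charges are gone. The changed group stands on the carbonyl carbon on both sides of each reaction. That carbon is bonded to N2 and lies between the group and N2: the group is on no atom whose bonds change, and next to none.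

Right-hand side less left-hand side, taken between the separate, relaxed molecules of the two sides: that is either member's reaction energy; neither kind of energy has structures of its own: structures and harmonic frequencies are those of B3LYP-D3(BJ)/def2-SVP; reaction energies are ranked with their signs, the more negative being the lower, and not ranked at 1.0 kcal/mol or less apart; the reaction energies compared come from the single level B3LYP-D3(BJ)/def2-SVP, for the gas phase; in the zero-point-corrected energy each molecule's electronic energy is raised by the zero-point energy of its harmonic vibrations.

In electronic energy, -72.1 kcal/mol is computed as the reaction energy of the methoxy member, -65.3 kcal/mol as that of the trifluoromethyl member; the two differ by 6.8 kcal/mol, with the methoxy member the lower.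

Taken in the zero-point-corrected energy, the reaction energy is -67.6 kcal/mol in the methoxy member's case and -60.8 kcal/mol in the trifluoromethyl member's: the methoxy member is lower in reaction energy by 6.8 kcal/mol.

The difference, the trifluoromethyl member's reaction energy less the methoxy member's, is itself a reaction energy: that of a formal exchange, the trifluoromethyl member's reaction run forwards and the methoxy member's run backwards.

Between electronic energy and the zero-point-corrected energy the shifts in reaction energy are +4.5 kcal/mol for the methoxy member, +4.5 kcal/mol for the trifluoromethyl member: the difference stays at +6.8 kcal/mol, the same to the tenth.

For 263 counted pairs from 257 reactions of the class, 0.1 kcal/mol is the median size of a difference's change, 4.4 kcal/mol that of a reaction energy's shift; in eight pairs out of ten the change is 0.3 kcal/mol or less; a lower member is named in electronic energy in 197 pairs; in the zero-point-corrected energy that member stays lower in 194, gives way in none, and the call is too close in 3; the pairs counted for the class include this pair.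

If a further pair from the class is to be judged, carry the difference in electronic energy over unchanged; eight times out of ten the difference in the zero-point-corrected energy lies within 0.3 kcal/mol of that; in 194 of the 197 ranked pairs the lower member stays the same; a difference changes by 0.1 kcal/mol in the median, a reaction energy on its own shifts by 4.4 kcal/mol: at least twice as much; the 0.3 kcal/mol reflects how the differences scatter, not how accurate the harmonic treatment is.

The rule holds exactly here: the difference is the same to the tenth at both settings; the ranking is the same both times: the methoxy member lies lower in electronic energy and in the zero-point-corrected energy.

How often such an estimate holds was counted on some computed cases of the class; for further cases it may hold less often.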